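The reactant `CO[C@H:1]1[CH:6]=[C:8](c2ncco2)[C:4]1=O` is built on a four-membered ring. C1 bears a methoxy group and one hydrogen atom, and it is the stereocentre of the molecule. Its neighbour C6 bears one hydrogen atom and is doubly bonded to C8. C8 carries an oxazole ring, attached through the ring carbon that stands between nitrogen and oxygen. C4 is the carbonyl carbon, and it is bonded to both C8 and C1. The methoxy-bearing carbon and the carbonyl carbon are therefore direct neighbours, with the oxazole ring on the next atom around from C4.

The whole step as drawn is `CO[C@H:1]1[CH:6]=[C:8](c2ncco2)[C:4]1=O>>CO/[CH:1]=[CH:6]/[C:8](c1ncco1)=[C:4]=O`.

As drawn, from left to right, this step is an electrocyclic ring opening of a cyclobutenone to a vinylketene.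

Comparing the two sides of the arrow, C4-C1 breaks. C8-C6 drops to a single bond, while C6-C1 rises to a double bond and C4-C8 rises to a double bond. On the right, C4 and its oxygen form the ketene unit, and the new double bond at C1 is drawn trans. The methoxy group stays on C1 and the oxazole ring stays on C8.

From these structures the forecaster reasoned that the methoxy group, as an electron donor on a breaking carbon, would ease the opening. It thought that the lone pair of the oxygen should come into conjugation with the growing pi system. The forecaster inferred from the trans double bond that the methoxy group would turn outward, and such a turn should lower the barrier. The oxazole ring on C8 was expected to extend the conjugation and to support partial charge separation along C8-C4. The forecaster argued that the step would still have to pay for partial cleavage of a carbon-carbon single bond before the new conjugation was in place, and it expected that cost to set the barrier. The forecaster reasoned that cleavage of C4-C1 and redistribution of the pi electrons would occur in concert, with the turn of the methoxy group coupled to them. The transition state should then be central, neither clearly early nor late. The path should run in a single concerted stage, with no intermediate along the way.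

The path can now be followed from the reactant end. Barriers are counted from the minimum at the reactant end of the path; unless something else is named they are given in electronic energy, in the gas phase, at B3LYP-D3(BJ)/def2-SVP. The bond orders are of Wiberg's kind, in the IAO basis and the charges are IAO charges.

In the ring, the atoms to watch are C4 and C1: at 25% of the stretch of the path in which the bonds change the electronic energy at B3LYP-D3(BJ)/def2-SVP in the gas phase is 11.4 kcal/mol above the minimum at the reactant end of the path, with C4-C1 at 1.77 Å (bond order 0.76).

Where does the transition state lie? The transition state lies at 54% of the stretch of the path in which the bonds change. On its position, the blind forecast that the transition state would be central holds: judged by how far the bond changes have come, the transition state is central.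

How high is the saddle point? The calculation finds a 19.7 kcal/mol barrier in electronic energy above the minimum at the reactant end of the path at B3LYP-D3(BJ)/def2-SVP in the gas phase. Beside it stands a 23.7 kcal/mol barrier in electronic energy above the minimum at the reactant end of the path at ωB97M-V/def2-TZVP//B3LYP-D3(BJ)/def2-SVP in the gas phase. As for the height, the blind forecast of 27.0 kcal/mol for the barrier in electronic energy above the minimum at the reactant end of the path at B3LYP-D3(BJ)/def2-SVP in the gas phase lies 7.3 kcal/mol over the calculated value.

And the shape of the path? The blind forecast that the path would run in one stage holds: the path has a single stage.

Beyond the saddle point, C4 and C1 remain the atoms to look at: at 74% of the stretch of the path in which the bonds change the electronic energy at B3LYP-D3(BJ)/def2-SVP in the gas phase is 13.9 kcal/mol above the minimum at the reactant end of the path, with C4-C1 at 2.27 Å (bond order 0.18). At 74% of that stretch the path is not yet at its end: the energy there lies 22.0 kcal/mol above the minimum at the product end of the path. The calculation gives a reaction energy of -8.1 kcal/mol in electronic energy between the minima at the two ends of the path at B3LYP-D3(BJ)/def2-SVP in the gas phase.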